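I start where the forecaster started. The forecaster pictured a single cyclic transfer of the ene type through a six-membered array of reacting atoms. It reasoned that no charged intermediate would be needed.

Let me lay out the pieces for myself. Partner A is `[NH:4]=[C:7]1NC[NH:2]1`, which bears N2, H4, N4 and C7, and partner B is `[CH2:9]=[CH:6]C`, which bears C6 and C9. Partner A is a four-membered ring with an exocyclic imine. The imine nitrogen N4 carries H4. The ring nitrogen N2 is bonded to C7. Partner B is an alkene with a methyl group on C6 and a methylene end at C9. The drawn change is clear. C6-N2 forms. C9-H4 forms. N4-H4 breaks. N2-C7 breaks, and the small ring opens. The product is `CC(C)NCNC#N`, with a cyano group at one end.

Now the forecaster's road to a barrier. The forecaster reasoned that opening the small ring and building the cyano group would pull the reaction forward. It thought that this pull should make the climb easier than in an ordinary ene reaction of an alkene with an imine. The forecaster argued that the methyl group on C6 would steady a partial positive character there. Against that, the forecaster judged the alkene to be a poor, unactivated component. It reasoned that moving a hydrogen from nitrogen to carbon while four bonds reorganise would keep the cost up.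

Then the geometry. The forecaster expected the hydrogen transfer and the new carbon-nitrogen bond to advance roughly alike. The new bond to N2 was expected to be still long at the saddle point. The bond from N4 to H4 was expected to be moderately stretched. On position, the forecaster thought that the amount of bond reorganisation should make the transition state central.

Now I go to the calculation, geometry first. I ask about the new carbon-nitrogen bond. The optimised saddle point has C6-N2 at 1.93 Å at the transition state. On that distance, the forecast of 2.10 Å for C6-N2 came out 0.17 Å too long. Next, the hydrogen on its way. I find N4-H4 at 1.36 Å and C9-H4 at 1.34 Å. The forecast of 1.25 Å for N4-H4 came out 0.11 Å too short, which counts as a hit. The ring bond is the remaining one, and the structure shows N2-C7 at 1.59 Å. What moves in the imaginary mode? There is a single imaginary frequency of 1460i cm-1. In it, of the stretching of the four forming and breaking bonds in the imaginary mode, C9-H4 makes up 50%, and of the stretching of the four forming and breaking bonds in the imaginary mode, N4-H4 makes up 48%.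

How far has each bond come? A convention is needed here: bond orders are Wiberg bond orders in the IAO basis and charges are IAO charges, at B3LYP-D3(BJ)/def2-SVP. For the two forming bonds, the bond order of C9-H4 at the transition state, 0.49, and that of C6-N2, 0.51, are about the same. For the two breaking bonds, the bond order of N2-C7 at the transition state, 0.74, is larger than that of N4-H4, 0.39. In terms of progress, N2-C7 stands at 29% of its change in bond order at the transition state. Over the whole set, the four forming and breaking bonds have made 47% of their change in bond order on average. Where the saddle point lies on the path: the blind forecast that the transition state would be central holds: the transition state is central.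

Now energies. I fix the convention once: energies are given in electronic energy at ωB97M-V/def2-TZVP//B3LYP-D3(BJ)/def2-SVP in the gas phase, unless something else is named, and a barrier is counted from the complex of the two partners. I look at the end of the path. The computed result is a reaction energy in electronic energy between the minima at the two ends of the path at ωB97M-V/def2-TZVP//B3LYP-D3(BJ)/def2-SVP in the gas phase that comes to -22.9 kcal/mol. What does it cost to shape the two molecules for the saddle point? The 44.4 kcal/mol of electronic energy to distort partner A, the 23.1 kcal/mol of electronic energy to distort partner B and the electronic interaction energy of -19.0 kcal/mol between them add up to the barrier of 48.5 kcal/mol in electronic energy above the separated molecules at B3LYP-D3(BJ)/def2-SVP in the gas phase. Between the two costs, the electronic distortion energy of partner B at B3LYP-D3(BJ)/def2-SVP in the gas phase, 23.1 kcal/mol, is smaller than that of partner A, 44.4 kcal/mol. Now the climb from the complex itself. The calculation finds a 59.2 kcal/mol barrier in electronic energy above the complex of the two partners at ωB97M-V/def2-TZVP//B3LYP-D3(BJ)/def2-SVP in the gas phase. Set against this number, the blind forecast of 32.0 kcal/mol for the barrier in electronic energy above the complex of the two partners at ωB97M-V/def2-TZVP//B3LYP-D3(BJ)/def2-SVP in the gas phase came out 27.2 kcal/mol too low.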